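Here is the reaction on the board: `C/[CH:6]=[CH:8]\[CH2:9][O:2]/[CH:4]=[CH:3]/N1CCCC1>>C[C@H:6]([CH:8]=[CH2:9])[C@H:3](N1CCCC1)[CH:4]=[O:2]`. What sits on the reacting atoms? C3 carries the nitrogen of a pyrrolidine, a saturated five-membered ring, and one hydrogen. C4, its partner in the double bond, carries the ether oxygen O2. On the other side of O2 you meet C9, a methylene group, then C8, and then C6 at the end of the second double bond. C6 carries a methyl group. So you are looking at an allyl vinyl ether with an amino group on the vinyl end and a methyl group on the allyl end. At C3-C4 the oxygen and the nitrogen stand trans as drawn, and at C8-C6 the methyl group and C9 stand cis.

Now trace the chain: C3, C4, O2, C9, C8, C6. How many atoms is that? Six, with a double bond at each end. What does the right-hand side ask of this chain? Take the bonds in turn. C3-C6 forms, and this is the new carbon-carbon bond. O2-C9 breaks. C4-O2 rises to a double bond, which gives the aldehyde group on C3. C9-C8 rises to a double bond, which gives the vinyl group on C6. C3-C4 drops to a single bond, and C8-C6 drops to a single bond. Does any hydrogen move? None does. The pyrrolidine nitrogen stays on C3, the methyl group stays on C6, and both carbons are stereocentres in the product `C=C[C@@H](C)[C@@H](C=O)N1CCCC1`.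

What shape do these atoms take on the way? At the saddle point the reacting atoms form a ring of six atoms, a boat. How high is the barrier of this step?

Energies are electronic, at B3LYP-D3(BJ)/def2-SVP; the barrier is counted from the minimum at the reactant end of the path; each number in a solvent rests on single points at the gas-phase geometries and is set against the gas phase; 0.5 kcal/mol or less counts as about the same. The calculation finds a barrier of 23.9 kcal/mol in the gas phase. With the conductor-like model, acetonitrile lowers the barrier by 2.5 kcal/mol; toluene lowers it by 1.3 kcal/mol. With SMD, acetonitrile lowers the barrier by 1.4 kcal/mol; toluene lowers it by 0.5 kcal/mol: the second counts as about the same as in the gas phase. For acetonitrile SMD leaves the barrier 1.1 kcal/mol above the conductor-like model's, the larger of the two gaps between the models. The charges are IAO charges. The labelled atoms, as drawn, are the ether oxygen O2, the vinyl carbons C3 and C4 and the allyl carbons C6, C8 and C9; at them C3-C6 forms, O2-C9 breaks, C4-O2 and C9-C8 rise to double bonds, and C3-C4 and C8-C6 drop to single bonds. At the transition state the labelled atoms bear 0.24 e more charge, signs aside, than at the reactant end of the path. Take the 2,962 steps computed alike whose labelled atoms bear over 0.10 e more charge, signs aside, at the transition state: in every 100 of them acetonitrile in the conductor-like model lowers the barrier in 71, leaves it about the same in 20 and raises it in 9; this step is among the 71 with the lower barrier; in SMD acetonitrile lowers this step's barrier. On the same geometries the more reliable ωB97M-V/def2-TZVP gives this step a gas-phase barrier of 32.8 kcal/mol.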